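Let us begin with what the forecaster could see, and what not. It saw the drawn structures, the bonds that change, the method and the question. It saw no number of the calculation. You are in the same position for a moment, so look at the molecules with me. The reaction is `[H]/[N:2]=[N:9]\C(=O)CN.[NH3:3]>>NCC(=O)[N:9]([NH2:2])[NH2:3]`, and partner A is `[NH3:3]`, which bears N3 and H3, and partner B is `[H]/[N:2]=[N:9]\C(=O)CN`, which bears N2 and N9. What must happen? N9-N3 forms, N2-H3 forms, N3-H3 breaks, and N9-N2 drops to a single bond. N9 is the nitrogen that carries the carbonyl group, and N2 is its neighbour in the double bond. The four reacting atoms N3, H3, N2 and N9 close a ring of four atoms at the transition state.

How did the forecaster reason from there? The forecaster reasoned that a ring of this size would force the moving hydrogen into a bent position between the nitrogen that gives it and the nitrogen that takes it. It expected this to make the addition costly. The forecaster argued that the acyl group would pull electron density out of the double bond, and that this should make the climb easier than for a double bond lacking such a group. It thought that the second nitrogen of the double bond would be a weak base, so a real price should remain. For the geometry, the forecaster assumed that the hydrogen would be about midway in its transfer at the saddle point. It expected the forming bond to hydrogen to be somewhat longer than the breaking one. The forecaster concluded that the transition state would be central.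

Now to the optimised saddle point, and you may start with the hydrogen. How long is the bond that is being given up? At the start the geometry has N3-H3 at 1.02 Å at the reactant end of the path, and the saddle point has N3-H3 at 1.16 Å at the transition state. The forecast of 1.25 Å for N3-H3 is 0.09 Å longer than the calculated value and counts as a hit. And the bond that takes the hydrogen up? Here the structure shows N2-H3 at 1.60 Å, against N2-H3 at 1.02 Å at the product end of the path. On this distance, the blind forecast of 1.35 Å for N2-H3 at the transition state is 0.25 Å shorter than the calculated value. The link between the two partners stands with N9-N3 at 1.57 Å, and the finished molecule has N9-N3 at 1.40 Å at the product end of the path.

Lengths are one measure; you can also ask how much bonding is there. A word on definitions: the charges are IAO charges and the bond orders are of Wiberg's kind, in the IAO basis, at B3LYP-D3(BJ)/def2-SVP. By that count the bond order of N9-N3 at the transition state, 0.81, is larger than that of N2-H3, 0.28. In terms of progress, N9-N3 has made 80% of its change in bond order at the transition state, while N2-H3 has made 31% of its change in bond order and N3-H3 has made 36% of its change in bond order. What is the order of events? Along the path N9-N3 changes before N2-H3, and along the path N3-H3 and N2-H3 change together. The path runs in one stage. Where does the electron density go meanwhile? On the attacking nitrogen you find -0.70 e on N3 at the reactant end of the path and -0.36 e on N3 at the transition state. On the nitrogen that receives the hydrogen you find -0.18 e on N2 at the reactant end of the path and -0.59 e on N2 at the transition state. Averaged over the bonds, the three forming and breaking bonds have made 49% of their change in bond order on average. As for the place of the saddle point on the path, the blind forecast that the transition state would be central holds: the saddle point is central.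

That leaves the energies. The convention comes once: the level is M06-2X/def2-TZVP//B3LYP-D3(BJ)/def2-SVP in the gas phase and the energies are given in electronic energy, unless something else is named; a barrier is counted from the complex of the two partners. What does it cost to bend each partner into shape? The 12.7 kcal/mol of electronic energy to distort partner A, the 25.4 kcal/mol of electronic energy to distort partner B and the electronic interaction energy of 15.8 kcal/mol between them add up to the barrier of 53.9 kcal/mol in electronic energy above the separated molecules at B3LYP-D3(BJ)/def2-SVP in the gas phase. The two ends of the path are separated by a -2.9 kcal/mol reaction energy in electronic energy between the minima at the two ends of the path at M06-2X/def2-TZVP//B3LYP-D3(BJ)/def2-SVP in the gas phase. How high is the climb from the complex? The computed path has a barrier in electronic energy above the complex of the two partners at M06-2X/def2-TZVP//B3LYP-D3(BJ)/def2-SVP in the gas phase that comes to 64.8 kcal/mol. The blind forecast of 30.0 kcal/mol for the barrier in electronic energy above the complex of the two partners at M06-2X/def2-TZVP//B3LYP-D3(BJ)/def2-SVP in the gas phase lies 34.8 kcal/mol under the calculated value.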